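`CCC(=O)[N-:7][N+:4](C)=[CH2:9].CC(=O)O[CH:1]=[CH2:2]`

The bonds you have to make are C9-C2 and N7-C1, and you can read them straight off the reaction as drawn: `CCC(=O)[N-:7][N+:4](C)=[CH2:9].CC(=O)O[CH:1]=[CH2:2]>>CCC(=O)[N:7]1[N:4](C)[CH2:9][CH2:2][C@H:1]1OC(C)=O`. As drawn, from left to right, this step is a 1,3-dipolar cycloaddition of an azomethine imine to an alkene.

Take the left-hand partner, `[CH2:9]=[N+:4](C)[N-:7]C(=O)CC`. What do you see? N7 carries the acyl group and the negative charge, N4 carries the methyl group and the positive charge, and C9 is a methylene end joined to N4 by a double bond. The chain of the dipole runs C9, N4, N7, with N4 as its middle atom. Now the other partner, `[CH2:2]=[CH:1]OC(C)=O`. C1 bears the acetoxy group through its oxygen, and C2 is the methylene end of the double bond.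

Which atoms meet? C9 meets C2, the carbon with no acetoxy group, and N7 meets C1, the carbon that has it. And what has to give way? C9-N4 drops to a single bond, and C2-C1 drops to a single bond. The product as drawn carries a five-membered ring, with the two nitrogens side by side in it and the acetoxy group on a ring carbon.

That much you get from the drawing alone. What you cannot read from it is how high the climb goes and where its top lies, so let us walk along the path from the reactant end. The calculation runs through the endo transition state. The path has a single stage. Two conventions for what comes: the level is B3LYP-D3(BJ)/def2-SVP in the gas phase, the energies are given in electronic energy and a barrier is counted from the complex of the two partners, unless something else is named. Also, the bond orders are of Wiberg's kind, in the IAO basis.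

Now watch the distances C9-C2 and N7-C1. Once 3% of the stretch of the path in which the bonds change lies behind, the electronic energy at B3LYP-D3(BJ)/def2-SVP in the gas phase has come to 6.1 kcal/mol above the complex of the two partners; C9-C2 measures 2.74 Å (bond order 0.07), N7-C1 measures 2.61 Å (0.07).

How high is the top of the climb? The calculation gives a barrier that comes to 12.1 kcal/mol above the complex of the two partners, in electronic energy at B3LYP-D3(BJ)/def2-SVP in the gas phase. Right beside it stands a barrier that comes to 16.4 kcal/mol above the complex of the two partners, in electronic energy at ωB97M-V/def2-TZVP//B3LYP-D3(BJ)/def2-SVP in the gas phase.

Where on the path does the transition state lie? The transition state comes at 39% of the stretch of the path in which the bonds change.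

Is it early or late? Early or late is judged here by the bond orders: on average the two forming bonds have come 32% of their way at the transition state (early under 40%, late over 60%), which makes it early; the place on the way, in per cent of the stretch, is a second measure.

Go on past the transition state and keep your eye on C9-C2 and N7-C1. Once 76% of the stretch of the path in which the bonds change lies behind, the electronic energy at B3LYP-D3(BJ)/def2-SVP in the gas phase has come to 8.6 kcal/mol below the complex of the two partners; C9-C2 measures 1.62 Å (bond order 0.92), N7-C1 measures 1.94 Å (0.65). From the point at 76% of that stretch the energy has 29.5 kcal/mol yet to fall to the minimum at the product end of the path. The step as a whole comes out with a -38.1 kcal/mol reaction energy between the minima at the two ends of the path, in electronic energy at B3LYP-D3(BJ)/def2-SVP in the gas phase.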